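I start with the drawing: `FC(F)(F)/[C:8](=[CH:1]/[C:9](Cl)=[CH2:5])[CH3:7]>>FC(F)(F)[C:8](/[CH:1]=[C:9](/Cl)[CH3:5])=[CH2:7]`. I read the groups on the reacting atoms. C7 is a methyl group on C8, and H7 is one of its hydrogens. C8 also bears the trifluoromethyl group. C5 is a methylene end on C9, and C9 also bears the chlorine. C1 carries one hydrogen and links C8 to C9. So C7, C8, C1, C9 and C5 make a chain of five carbons, with a reacting atom at each end.

Now the bonds. H7-C7 breaks and H7-C5 forms. C8-C1 drops to a single bond, and C9-C5 drops to a single bond. C7-C8 rises to a double bond, and C1-C9 rises to a double bond. In the product, C7 is the methylene end and C5 is the methyl group. The chlorine stays on C9, and the trifluoromethyl group stays on C8.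

As drawn, from left to right, this step is a [1,5]-sigmatropic hydrogen shift.

The saddle point and the minima on both sides were optimised at B3LYP-D3(BJ)/def2-SVP, in gas phase. Every other level is a single point on those geometries. What is open? How high is the saddle point that carries H7 across the chain? How far does that number differ from level to level? Does the reaction energy keep one sign?

I need energies now. For all of them, what follows is electronic energy at B3LYP-D3(BJ)/def2-SVP in the gas phase, with each barrier counted from the reactant at its lowest located minimum, wherever nothing else is named.

I take the level of the geometry as my starting line. The calculation assigns this saddle point a barrier of 34.5 kcal/mol at B3LYP-D3(BJ)/def2-SVP in the gas phase, in electronic energy, above the reactant at its lowest located minimum. Next I swap the basis set and keep the functional. That single point yields a barrier of 35.0 kcal/mol at B3LYP-D3(BJ)/6-31G(d)//B3LYP-D3(BJ)/def2-SVP in the gas phase, in electronic energy, above the reactant at its lowest located minimum. Then I go back to the original basis set and change the functional. This single point yields a barrier of 32.6 kcal/mol at PBE0-D3(BJ)/def2-SVP//B3LYP-D3(BJ)/def2-SVP in the gas phase, in electronic energy, above the reactant at its lowest located minimum. Last comes a new functional with a new basis set. Here the saddle point carries a barrier of 37.4 kcal/mol at ωB97M-V/def2-TZVP//B3LYP-D3(BJ)/def2-SVP in the gas phase, in electronic energy, above the reactant at its lowest located minimum.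

Now the two ends of the step. I write down a 0.1 kcal/mol reaction energy at B3LYP-D3(BJ)/def2-SVP in the gas phase, in electronic energy, between the reactant and the product, each at its lowest located minimum. In the same order, the next entry is a -0.9 kcal/mol reaction energy at B3LYP-D3(BJ)/6-31G(d)//B3LYP-D3(BJ)/def2-SVP in the gas phase, in electronic energy, between the reactant and the product, each at its lowest located minimum. After it I note a -0.1 kcal/mol reaction energy at PBE0-D3(BJ)/def2-SVP//B3LYP-D3(BJ)/def2-SVP in the gas phase, in electronic energy, between the reactant and the product, each at its lowest located minimum. The last entry is a -1.3 kcal/mol reaction energy at ωB97M-V/def2-TZVP//B3LYP-D3(BJ)/def2-SVP in the gas phase, in electronic energy, between the reactant and the product, each at its lowest located minimum.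

I still owe the shifts. I set each single-point barrier against the starting line, keeping the same order. From B3LYP-D3(BJ)/def2-SVP to B3LYP-D3(BJ)/6-31G(d)//B3LYP-D3(BJ)/def2-SVP the barrier, counted from the reactant at its lowest located minimum, moves by 0.5 kcal/mol: the two values count as about the same; both barriers are in electronic energy in the gas phase. Next, from B3LYP-D3(BJ)/def2-SVP to PBE0-D3(BJ)/def2-SVP//B3LYP-D3(BJ)/def2-SVP the barrier, counted from the reactant at its lowest located minimum, falls by 1.9 kcal/mol; both barriers are in electronic energy in the gas phase. Finally, from B3LYP-D3(BJ)/def2-SVP to ωB97M-V/def2-TZVP//B3LYP-D3(BJ)/def2-SVP the barrier, counted from the reactant at its lowest located minimum, rises by 2.9 kcal/mol; both barriers are in electronic energy in the gas phase.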